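`C[C:6](=[O:7])[SiH2:4]c1ccncc1`

Si4-O7 has to be made and Si4-C6 has to be broken in `C[C:6](=[O:7])[SiH2:4]c1ccncc1>>C[C:6][O:7][SiH2:4]c1ccncc1`. As drawn, from left to right, this step is a 1,2-shift of silicon from carbon to oxygen in an acylsilane.

What is the reactant? It is a neutral molecule of three parts joined in a row: an acetyl group, a silicon atom and a pyridine ring. C6 is the carbonyl carbon. It carries a methyl group, a double bond to O7 and a single bond to Si4. O7 is bonded to C6 alone.

What sits on the silicon? Si4 has four neighbours as drawn: C6, two hydrogens and one ring carbon. That ring carbon stands opposite the ring nitrogen. The ring has six atoms, one of them nitrogen, and its bonds appear unchanged on both sides of the arrow.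

Do the atoms or charges differ across the arrow? Reactant and product are isomers, and neither side is drawn with a formal charge.

Which bonds take part? Three bonds change, all among C6, O7 and Si4. Si4-C6 breaks. Si4-O7 forms. C6-O7 drops to a single bond. The two hydrogens on silicon, the bond from silicon to the ring and the bond from the carbonyl carbon to its methyl group stay as drawn.

What is new in the product? O7 now bears two single bonds, one to C6 and one to Si4, and so links the two. Si4 has O7 as its fourth neighbour. C6 now bears two neighbours, the methyl carbon and O7, and is drawn as a neutral carbene centre.

On geometries from B3LYP-D3(BJ)/def2-SVP throughout: electronic energies in the gas phase, with barriers from the reactant at its lowest located minimum. Between B3LYP-D3(BJ)/def2-SVP and ωB97M-V/def2-TZVP this step's barrier moves by -7.8 kcal/mol: from 34.9 kcal/mol to 27.1 kcal/mol. Eight of ten of the 77 steps of its class computed alike show a move between -7.7 kcal/mol and -6.7 kcal/mol, with a median of -7.0 kcal/mol: this step lies under the lower end of that span. In eight of ten or more of these steps the class's median, added to the barrier at B3LYP-D3(BJ)/def2-SVP, gave the barrier at ωB97M-V/def2-TZVP to within 0.7 kcal/mol: on a next step of the class computed alike allow for that much. This step's own sum, 27.9 kcal/mol, misses its barrier at ωB97M-V/def2-TZVP by 0.8 kcal/mol: more than the allowance; without the median added the miss is 7.8 kcal/mol; this step is one of the 77 steps counted.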